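How much does the barrier of this step differ from one level of theory to the next?

Begin with the two molecules. In `CS(=O)(=O)[N:5]=[N+:7]=[N-:9]` a methylsulfonyl group sits on N5, and N5 is one end of the chain N5, N7, N9. In `CS(=O)(=O)/[CH:4]=[CH:2]/C` a second methylsulfonyl group sits on C4 and a methyl group sits on C2, with one hydrogen on each of these carbons. The product as drawn is `CS(=O)(=O)[N:5]1[N:7]=[N:9][C@@H:2](C)[C@@H:4]1S(C)(=O)=O`. There N5-C4 and N9-C2 are the two new bonds, and N5, N7, N9, C2 and C4 make a five-membered ring. N5-N7 drops to a single bond, and C4-C2 drops to a single bond. The two methylsulfonyl groups end up on neighbouring ring atoms, N5 and C4.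

The step drawn here, read from left to right, is a 1,3-dipolar cycloaddition of an azide to an alkene.

The structures of this step were optimised at B3LYP-D3(BJ)/def2-SVP: the saddle point, where the reacting atoms form a ring of five atoms, and the minima on both sides. Every other level here is a single point on those structures.

How high is the barrier at the level of the optimisation, and what reaction energy comes with it? Energies are given in electronic energy at B3LYP-D3(BJ)/def2-SVP in the gas phase and a barrier is counted from the separated molecules, unless something else is named. The calculation finds a barrier of 9.3 kcal/mol in electronic energy above the separated molecules at B3LYP-D3(BJ)/def2-SVP in the gas phase. Beside it stands a -34.6 kcal/mol reaction energy in electronic energy between the separate, relaxed molecules of the two sides at B3LYP-D3(BJ)/def2-SVP in the gas phase.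

What do the single points make of this saddle point? Take one functional after another. The first single point assigns the step a barrier of 16.7 kcal/mol in electronic energy above the separated molecules at PBE0-D3(BJ)/def2-TZVP//B3LYP-D3(BJ)/def2-SVP in the gas phase. With it comes a -30.5 kcal/mol reaction energy in electronic energy between the separate, relaxed molecules of the two sides at PBE0-D3(BJ)/def2-TZVP//B3LYP-D3(BJ)/def2-SVP in the gas phase. Going from B3LYP-D3(BJ)/def2-SVP to PBE0-D3(BJ)/def2-TZVP//B3LYP-D3(BJ)/def2-SVP, in electronic energy in the gas phase, raises the barrier, counted from the separated molecules, by 7.4 kcal/mol.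

Next in line, the step shows a barrier of 23.3 kcal/mol in electronic energy above the separated molecules at M06-2X/def2-TZVP//B3LYP-D3(BJ)/def2-SVP in the gas phase. Here the two sides are separated by a -27.3 kcal/mol reaction energy in electronic energy between the separate, relaxed molecules of the two sides at M06-2X/def2-TZVP//B3LYP-D3(BJ)/def2-SVP in the gas phase. Going from B3LYP-D3(BJ)/def2-SVP to M06-2X/def2-TZVP//B3LYP-D3(BJ)/def2-SVP, in electronic energy in the gas phase, raises the barrier, counted from the separated molecules, by 14.0 kcal/mol.

And the third single point? It has a barrier of 20.4 kcal/mol in electronic energy above the separated molecules at ωB97M-V/def2-TZVP//B3LYP-D3(BJ)/def2-SVP in the gas phase, and the step then comes with a -30.7 kcal/mol reaction energy in electronic energy between the separate, relaxed molecules of the two sides at ωB97M-V/def2-TZVP//B3LYP-D3(BJ)/def2-SVP in the gas phase. Going from B3LYP-D3(BJ)/def2-SVP to ωB97M-V/def2-TZVP//B3LYP-D3(BJ)/def2-SVP, in electronic energy in the gas phase, raises the barrier, counted from the separated molecules, by 11.1 kcal/mol.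

The final two levels share one functional and differ in basis set. What does each say? The step is computed with a barrier of 23.0 kcal/mol in electronic energy above the separated molecules at ωB97X-D/def2-TZVP//B3LYP-D3(BJ)/def2-SVP in the gas phase. Its partner figure is a -27.1 kcal/mol reaction energy in electronic energy between the separate, relaxed molecules of the two sides at ωB97X-D/def2-TZVP//B3LYP-D3(BJ)/def2-SVP in the gas phase. Going from B3LYP-D3(BJ)/def2-SVP to ωB97X-D/def2-TZVP//B3LYP-D3(BJ)/def2-SVP, in electronic energy in the gas phase, raises the barrier, counted from the separated molecules, by 13.7 kcal/mol.

Now the other basis set. For the same saddle point we have a barrier of 17.2 kcal/mol in electronic energy above the separated molecules at ωB97X-D/6-311+G(d,p)//B3LYP-D3(BJ)/def2-SVP in the gas phase. The two sides stand apart by a -34.4 kcal/mol reaction energy in electronic energy between the separate, relaxed molecules of the two sides at ωB97X-D/6-311+G(d,p)//B3LYP-D3(BJ)/def2-SVP in the gas phase. Going from B3LYP-D3(BJ)/def2-SVP to ωB97X-D/6-311+G(d,p)//B3LYP-D3(BJ)/def2-SVP, in electronic energy in the gas phase, raises the barrier, counted from the separated molecules, by 7.9 kcal/mol.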